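We put the step on the board, `CC[N+:9](=[CH2:7])[O-:1].CCC/[CH:6]=[CH:2]/C>>CCC[C@@H:6]1[CH2:7][N:9](CC)[O:1][C@H:2]1C`, and we start with what sits on the reacting atoms. N9 carries an ethyl group and the formal positive charge. O1, bonded to N9, carries the formal negative charge. C7 is a methylene end, double-bonded to N9. On the alkene, C6 carries a propyl group and C2 carries a methyl group. Two new bonds have to appear, C7-C6 and O1-C2, so a ring of five atoms closes: O1, N9, C7, C6 and C2. C7-N9 drops to a single bond, and C6-C2 drops to a single bond. As drawn, from left to right, this step is a 1,3-dipolar cycloaddition of a nitrone to an alkene. The transition state we look at here is endo.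

Now our question for the afternoon. How high is the barrier to this saddle point? And when we quote one number for it, where do we count from, with which method, and in which medium?

We fix the convention before any energy appears: the setting, unless another is named: electronic energy, ωB97M-V/def2-TZVP//B3LYP-D3(BJ)/def2-SVP, the gas phase, with a barrier measured from the separated molecules. For this saddle point the calculation gives a 15.9 kcal/mol barrier at ωB97M-V/def2-TZVP//B3LYP-D3(BJ)/def2-SVP in the gas phase, in electronic energy, above the separated molecules.

Next we move the zero, because the two partners also form a complex. The same saddle point then carries a 19.7 kcal/mol barrier at ωB97M-V/def2-TZVP//B3LYP-D3(BJ)/def2-SVP in the gas phase, in electronic energy, above the complex of the two partners. How far apart do the two zeros lie? Counted from the complex of the two partners the barrier in electronic energy at B3LYP-D3(BJ)/def2-SVP in the gas phase is 4.9 kcal/mol higher than counted from the separated molecules. One caution: in a basis of this size each partner borrows the other's basis functions once the two are close, which lowers the complex and the transition state by a few kcal/mol against the separated molecules (basis-set superposition).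

Let us go back to the separated molecules, hold the geometries still, and change only the method. The barrier in electronic energy above the separated molecules in the gas phase, always with the saddle point and the minima on both sides as optimised at B3LYP-D3(BJ)/def2-SVP, comes to 10.8 kcal/mol at B3LYP-D3(BJ)/def2-SVP, 15.0 kcal/mol at M06-2X/6-311+G(d,p), 12.4 kcal/mol at M06-2X/6-31G(d), 15.7 kcal/mol at ωB97X-D/6-311+G(d,p) and 15.9 kcal/mol at ωB97M-V/def2-TZVP. How far does each method move the barrier away from the geometry's own level? Three of these shifts we write out in full. On the board goes this line: from B3LYP-D3(BJ)/def2-SVP to M06-2X/6-31G(d)//B3LYP-D3(BJ)/def2-SVP the barrier, counted from the separated molecules, rises by 1.6 kcal/mol; both barriers are in electronic energy in the gas phase. Beside it we note that from B3LYP-D3(BJ)/def2-SVP to M06-2X/6-311+G(d,p)//B3LYP-D3(BJ)/def2-SVP the barrier, counted from the separated molecules, rises by 4.2 kcal/mol; both barriers are in electronic energy in the gas phase. The third line adds that from B3LYP-D3(BJ)/def2-SVP to ωB97X-D/6-311+G(d,p)//B3LYP-D3(BJ)/def2-SVP the barrier, counted from the separated molecules, rises by 4.9 kcal/mol; both barriers are in electronic energy in the gas phase.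

What happens to the barrier once a continuum surrounds the molecules? At B3LYP-D3(BJ)/def2-SVP, in electronic energy, a conductor-like polarizable continuum model of acetonitrile in place of the gas phase raises the barrier, counted from the separated molecules, by 2.5 kcal/mol. With the other model of that solvent, at B3LYP-D3(BJ)/def2-SVP, in electronic energy, the SMD (solvation model based on density) continuum model of acetonitrile in place of the gas phase raises the barrier, counted from the separated molecules, by 2.2 kcal/mol. Then we change the solvent. At B3LYP-D3(BJ)/def2-SVP, in electronic energy, a conductor-like polarizable continuum model of toluene in place of the gas phase raises the barrier, counted from the separated molecules, by 1.3 kcal/mol. With the other model, at B3LYP-D3(BJ)/def2-SVP, in electronic energy, the SMD (solvation model based on density) continuum model of toluene in place of the gas phase raises the barrier, counted from the separated molecules, by 1.7 kcal/mol.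

Where does the step lead? The path ends in the ring `CCC[C@@H]1CN(CC)O[C@H]1C`. The calculation finds a reaction energy of -24.9 kcal/mol at B3LYP-D3(BJ)/def2-SVP in the gas phase, in electronic energy, between the minima at the two ends of the path. We also write down a reaction energy of -30.0 kcal/mol at ωB97M-V/def2-TZVP//B3LYP-D3(BJ)/def2-SVP in the gas phase, in electronic energy, between the minima at the two ends of the path.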